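`C[Si](C)(C)[N:1]=[N+:4]=[N-:3].Cl[C:8]#[CH:2]>>C[Si](C)(C)[n:1]1[n:4][n:3][c:8](Cl)[cH:2]1`

`C[Si](C)(C)[N:1]=[N+:4]=[N-:3].CC[C:8]#[CH:2]>>CC[c:8]1[n:3][n:4][n:1]([Si](C)(C)C)[cH:2]1`

The pair shown is made of two reactions of a single class: from left to right as drawn, a 1,3-dipolar cycloaddition of an azide to an alkyne each time.

The single change between the two structures is the group on C8: a chlorine atom in the chloro member, an ethyl group in the ethyl member. On the left-hand side of each reaction stand two separate molecules: trimethylsilyl azide, with the nitrogen chain N1, N4, N3 and the silicon on N1, and a terminal alkyne, whose triple bond joins C8 to C2, the carbon that bears hydrogen. On the right-hand side stands one molecule, a triazole with a ring of five atoms: N1, N4, N3, C8 and C2. Two bonds are new on that side, N1-C2 and N3-C8, in both reactions alike. Gone from the drawing are the triple bond between C2 and C8, the cumulated double bonds N1-N4 and N4-N3, and the formal charges on N4 and N3; each of these atom pairs remains joined within the ring. C8 is itself an atom whose bonds change: an alkyne carbon on the left-hand side, a ring carbon bonded to N3 on the right-hand side. In the chloro member, chlorine is bonded directly to C8 on both sides; in the ethyl member, the methylene carbon of the ethyl group is bonded there, and its methyl carbon stands one atom away from C8.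

Gas phase and electronic energy are common to the four reaction energies; reactants and products keep the structures optimised at B3LYP-D3(BJ)/def2-SVP, at whichever level their energy is computed; lower means more negative or less positive, and a lower member is named only where the two differ by more than 1.0 kcal/mol; both reaction energies are defined alike: the difference between the separate, relaxed molecules of the two sides, with the left-hand side subtracted.

At M06-2X/def2-TZVP the chloro member shows a reaction energy of -68.2 kcal/mol, the ethyl member one of -63.2 kcal/mol; the two differ by 5.0 kcal/mol, with the chloro member the lower.

At ωB97M-V/def2-TZVP the reaction energy of the chloro member is -72.3 kcal/mol and that of the ethyl member -66.9 kcal/mol, so that the chloro member lies 5.4 kcal/mol lower.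

The difference, the ethyl member's reaction energy less the chloro member's, is itself a reaction energy: that of a formal exchange, the ethyl member's reaction run forwards and the chloro member's run backwards.

From M06-2X/def2-TZVP to ωB97M-V/def2-TZVP, -4.1 kcal/mol is the shift of the chloro member's reaction energy and -3.7 kcal/mol that of the ethyl member's; the difference was +5.0 kcal/mol and becomes +5.4 kcal/mol: a change of 0.4 kcal/mol.

From 327 reactions of this class 420 pairs were formed and counted: the median shift of a reaction energy is 3.4 kcal/mol in size, the median change of a difference 0.2 kcal/mol; eight in ten differences change by 0.4 kcal/mol or less; a lower member is named at M06-2X/def2-TZVP in 291 pairs; at ωB97M-V/def2-TZVP that member stays lower in 268, gives way in none, and the call is too close in 23; this pair was itself counted.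

In the case of one more pair from this class, the difference at M06-2X/def2-TZVP is kept as the estimate at ωB97M-V/def2-TZVP, with 0.4 kcal/mol either way covering eight cases out of ten; of the 291 ranked pairs the ranking survives in 268; for a single reaction energy the median shift is 3.4 kcal/mol, two times the difference's 0.2 kcal/mol or more; the 0.4 kcal/mol reflects how the differences scatter, not how accurate either level is.

This pair: a change of 0.4 kcal/mol in the difference, within the 0.4 kcal/mol that covers eight pairs in ten; and the chloro member keeps the lower reaction energy from M06-2X/def2-TZVP to ωB97M-V/def2-TZVP.

How often such an estimate holds was counted on some computed cases of the class; for further cases it may hold less often.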